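`Cl[C:6](=[CH2:2])[CH:8]=[O:9].C1C[CH:7]=[CH:5]O1>>Cl[C:6]1=[CH:8][O:9][C@@H:5]2OCC[C@@H:7]2[CH2:2]1`

`F[C:6](=[CH2:2])[CH:8]=[O:9].C1C[CH:7]=[CH:5]O1>>F[C:6]1=[CH:8][O:9][C@@H:5]2OCC[C@@H:7]2[CH2:2]1`

Each of the two reactions drawn here, read from left to right, is a hetero-Diels-Alder reaction of a heterodiene with an alkene.

The chloro member and the fluoro member differ at a single spot: the halogen on C6, chlorine in the chloro member and fluorine in the fluoro member. Each reaction brings together two molecules. One is an open-chain unsaturated aldehyde, and its reacting stretch, the heterodiene, runs C2, C6, C8, O9: a methylene end at C2, a carbon-carbon double bond from C2 to C6, and the aldehyde carbonyl C8-O9. The other, identical in both members, is a five-membered ring holding one oxygen. Its double bond, the alkene, lies between C7 and C5, and C5 carries the ring oxygen. In both reactions the new bonds are C2-C7 and O9-C5, and no bond breaks as drawn. C2-C6, C8-O9 and C7-C5 each drops to a single bond, and C6-C8 rises to a double bond. The halogen sits on C6, an inner carbon of the heterodiene that forms no new bond itself; C6 is bonded directly to C2, one end of C2-C7. Each product is bicyclic: a new six-membered ring of C2, C6, C8, O9, C5 and C7 is fused at C7-C5 to the five-membered ring, with the halogen on C6, C6 double-bonded to C8, and C5 bonded to two oxygens.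

Which barrier is the lower is said only for gaps over 1.0 kcal/mol; a barrier means, for both members, the height above the separated molecules; both kinds of energy rest on the geometries computed at B3LYP-D3(BJ)/def2-SVP, and the harmonic frequencies are computed there too; the numbers compared are barriers at B3LYP-D3(BJ)/def2-SVP in the gas phase; a free energy here means 298.15 K and an ideal gas at 1 atm for every molecule; the free energy, unlike the electronic energy, counts that two separate molecules give up free motion to reach one saddle point.

The chloro member comes to a barrier of 6.5 kcal/mol in electronic energy, the fluoro member to one of 11.0 kcal/mol: the two lie 4.5 kcal/mol apart, and the chloro member has the lower barrier.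

The chloro member's barrier stands at 22.3 kcal/mol and the fluoro member's at 26.6 kcal/mol in free energy, a gap of 4.3 kcal/mol with the chloro member as the lower.

The chloro member's barrier moves by +15.8 kcal/mol from electronic energy to free energy, the fluoro member's by +15.6 kcal/mol; taken as the fluoro member's barrier less the chloro member's, the gap is +4.5 kcal/mol in electronic energy and +4.3 kcal/mol in free energy, a move of 0.2 kcal/mol.

Taking the counted pairs of the class together, 110 pairs of 138 reactions, 14.5 kcal/mol is the median size of a barrier's move and 0.2 kcal/mol that of a gap's; eight of ten gaps move by 0.4 kcal/mol or less; where the gap is called in electronic energy, in 65 pairs, the order holds in free energy in 64, turns in none and is too close to call in 1; this pair is one of those counted.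

Where a further pair of the class comes in, the estimate of the gap in free energy is the gap in electronic energy, to within 0.4 kcal/mol in eight cases of ten; a single barrier is another matter: its median move, 14.5 kcal/mol, is at least twice the gap's, 0.2 kcal/mol; how true the harmonic treatment is lies outside these numbers.

Here the gap moves by 0.2 kcal/mol and so lies within the 0.4 kcal/mol that eight of ten keep; the order of the two holds, with the chloro member the lower in electronic energy as in free energy.

How often such an estimate holds was counted on some computed cases of the class; for further cases it may hold less often.

The electronic barriers are better taken from ωB97M-V/def2-TZVP, which on the same geometries gives 14.6 kcal/mol for the chloro member and 19.2 kcal/mol for the fluoro member.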